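Notes to self on this step, drawn as `c1coc(/[CH:9]=[CH:7]/[CH:4]=[CH2:5])c1.COC(=O)C[CH:2]=[O:3]>>COC(=O)C[C@@H:2]1[CH2:5][CH:4]=[CH:7][C@@H:9](c2ccco2)[O:3]1`. C9 carries the furan ring and is one end of the diene chain; C5, at the other end, is a terminal methylene. C2 is the aldehyde carbon, with a methylene next to it that is joined to the methyl ester group, and O3 is the aldehyde oxygen.

The step drawn here, read from left to right, is a hetero-Diels-Alder reaction of a diene with a heterodienophile.

Reading the two sides against each other, two bonds form: C5-C2 and C9-O3. C2-O3 drops to a single bond, C5-C4 drops to a single bond and C7-C9 drops to a single bond. C4-C7 rises to a double bond. The drawn product has a six-membered ring holding O3, C2, C5, C4, C7 and C9. At the saddle point the reacting atoms form a ring of six atoms, and the shape is exo.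

The saddle point and the minima on both sides were optimised at B3LYP-D3(BJ)/def2-SVP; each other level here is a single point on those geometries. How high is the barrier on these structures? How far does the number differ when they go to another basis set or another functional?

The level is B3LYP-D3(BJ)/def2-SVP in the gas phase, the energies are given in electronic energy and a barrier is counted from the separated molecules, unless something else is named.

Now the shifts, one level at a time. Take the basis set on its own: with B3LYP-D3(BJ)/def2-SVP as the reference, B3LYP-D3(BJ)/def2-TZVP//B3LYP-D3(BJ)/def2-SVP gives a barrier, counted from the separated molecules, that is 5.4 kcal/mol higher, in electronic energy in the gas phase. Next in line, with B3LYP-D3(BJ)/def2-SVP as the reference, B3LYP/6-31G(d)//B3LYP-D3(BJ)/def2-SVP gives a barrier, counted from the separated molecules, that is 9.3 kcal/mol higher, in electronic energy in the gas phase. Turning to a different functional on that same basis set, with B3LYP-D3(BJ)/def2-SVP as the reference, M06-2X/6-31G(d)//B3LYP-D3(BJ)/def2-SVP gives a barrier, counted from the separated molecules, that is 3.8 kcal/mol higher, in electronic energy in the gas phase. Two levels remain, and they share one basis set. In the one case, with B3LYP-D3(BJ)/def2-SVP as the reference, ωB97X-D/def2-TZVP//B3LYP-D3(BJ)/def2-SVP gives a barrier, counted from the separated molecules, that is 8.4 kcal/mol higher, in electronic energy in the gas phase. In the other, with B3LYP-D3(BJ)/def2-SVP as the reference, ωB97M-V/def2-TZVP//B3LYP-D3(BJ)/def2-SVP gives a barrier, counted from the separated molecules, that is 6.7 kcal/mol higher, in electronic energy in the gas phase.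

Now the heights themselves, in the same order. The saddle point as optimised carries a 15.3 kcal/mol barrier in electronic energy above the separated molecules at B3LYP-D3(BJ)/def2-SVP in the gas phase. Single points on it then give a 20.7 kcal/mol barrier in electronic energy above the separated molecules at B3LYP-D3(BJ)/def2-TZVP//B3LYP-D3(BJ)/def2-SVP in the gas phase. Next comes a 24.6 kcal/mol barrier in electronic energy above the separated molecules at B3LYP/6-31G(d)//B3LYP-D3(BJ)/def2-SVP in the gas phase. Then there is a 19.1 kcal/mol barrier in electronic energy above the separated molecules at M06-2X/6-31G(d)//B3LYP-D3(BJ)/def2-SVP in the gas phase. The calculation also gives a 23.7 kcal/mol barrier in electronic energy above the separated molecules at ωB97X-D/def2-TZVP//B3LYP-D3(BJ)/def2-SVP in the gas phase. And the same saddle point carries a 22.0 kcal/mol barrier in electronic energy above the separated molecules at ωB97M-V/def2-TZVP//B3LYP-D3(BJ)/def2-SVP in the gas phase.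

What about the two ends of the path? Starting again from the optimised minima, the step has a reaction energy that comes to -22.2 kcal/mol in electronic energy between the separate, relaxed molecules of the two sides at B3LYP-D3(BJ)/def2-SVP in the gas phase. The single points on those minima begin with a reaction energy that comes to -15.2 kcal/mol in electronic energy between the separate, relaxed molecules of the two sides at B3LYP-D3(BJ)/def2-TZVP//B3LYP-D3(BJ)/def2-SVP in the gas phase. Next comes a reaction energy that comes to -14.4 kcal/mol in electronic energy between the separate, relaxed molecules of the two sides at B3LYP/6-31G(d)//B3LYP-D3(BJ)/def2-SVP in the gas phase. Then there is a reaction energy that comes to -30.6 kcal/mol in electronic energy between the separate, relaxed molecules of the two sides at M06-2X/6-31G(d)//B3LYP-D3(BJ)/def2-SVP in the gas phase. The step also has a reaction energy that comes to -23.3 kcal/mol in electronic energy between the separate, relaxed molecules of the two sides at ωB97X-D/def2-TZVP//B3LYP-D3(BJ)/def2-SVP in the gas phase. The closing entry is a reaction energy that comes to -26.1 kcal/mol in electronic energy between the separate, relaxed molecules of the two sides at ωB97M-V/def2-TZVP//B3LYP-D3(BJ)/def2-SVP in the gas phase.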